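A forecaster is shown the structures and nothing else: `C(N(c1c(C)cc(C)cc1C)c1n[c:8]([Cl:4])cn(c1=O)[C@@H](C1CC1)CC)C.C[NH:2]C>>C1(CC1)[C@@H](CC)n1c(=O)c(N(CC)c2c(cc(C)cc2C)C)n[c:8]([NH+:2](C)C)c1.[Cl-:4]`. The forecaster reasoned that two neutral molecules would have to move toward a charge-separated pair of a cation and chloride. It argued that no base was present to take the proton from N2. It concluded that this charge separation should make the step costly.

What kind of step is this? As drawn, the step is an attack by a neutral amine at a chlorine-bearing heteroaryl carbon. The substrate holds a six-membered ring with two nitrogens. One ring carbon, C8, bears Cl4. In the product N2 is bonded to C8 and bears its hydrogen and a formal positive charge, and Cl4 has become a chloride anion. So C8-N2 forms and C8-Cl4 breaks.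

How costly should the step be? The forecaster reasoned that the neighbouring ring nitrogen would activate C8 by taking up negative charge. It expected the ring carbonyl to help to a lesser degree. The forecaster judged that the ring would not be strongly electron-poor. It thought the lactam nitrogen and the tertiary amino group would push electron density into the ring. The forecaster expected the hydrogen on N2 to lean toward the departing chloride. That electrostatic contact should soften the barrier somewhat. Chloride should be a good leaving group, but the forecaster thought charge separation would remain the main cost.

How far should each bond have changed at the transition state? The forecaster expected C8-N2 to be substantially formed there, though longer than a normal single bond. It expected C8-Cl4 to be clearly stretched from its usual length.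

How high does the barrier lie, then? Both energies and geometries were taken from OrbMol v2, a neural network potential. Numbers mean gas-phase electronic energy, counted from the separate molecules, unless said otherwise. For this step the computation returns a barrier that comes to 33.2 kcal/mol. The blind guess of 36.0 kcal/mol for the barrier proved 2.8 kcal/mol too high. The path began from a single starting conformer.

What does the saddle point look like? Bond orders (Wiberg) and charges are from GFN2-xTB. The optimised structure has a C8-N2 bond order of 0.46 at the transition state and a C8-Cl4 bond order of 0.58.

Now the new bond. The calculation sets a C8-N2 distance of 1.45 Å at the path's end beside a C8-N2 length of 1.84 Å at the transition state. The guess of 1.70 Å for C8-N2 ended up 0.14 Å too short.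

And the bond that breaks? For this bond the optimised geometries give C8-Cl4 measuring 1.74 Å at the reactant end and a C8-Cl4 distance of 2.10 Å in the transition structure. The guess of 2.35 Å for C8-Cl4 proved 0.25 Å too long. The potential was fitted to ωB97M-V in def2-TZVPD. A fit to DFT on like steps lowered the energy of the saddle point by three tenths of a kcal/mol.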